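The bonds to be made in `CO[C:2]1=[CH:8][CH:3]=[CH:1]CC1.COC(=O)[C:9]#[C:4]C>>COC(=O)[C:9]1=[C:4](C)[C@H:1]2CC[C@:2]1(OC)[CH:8]=[CH:3]2` are C2-C9 and C1-C4, and as drawn no two atoms lose their connection. The other bonds among the reacting atoms are rewritten: C2-C8 and C3-C1 each drop to a single bond, C8-C3 rises to a double bond, and C9-C4 passes from a triple to a double bond. C2 carries the methoxy group, C9 the ester group and C4 the methyl group, while C1 and C2 are already linked through the two methylene groups of the six-membered ring of `CO[C:2]1=[CH:8][CH:3]=[CH:1]CC1`. In `COC(=O)[C:9]1=[C:4](C)[C@@H:1]2[CH:3]=[CH:8][C@@:2]1(OC)CC2`, C1 and C2 are the bridgeheads of a bicyclic ring system with three bridges: the two methylene groups, the pair C8 and C3, and the pair C4 and C9. The step drawn here, read from left to right, is a Diels-Alder reaction with an alkyne as the dienophile. Turning an acyl group about its bond to the alkyne carbon can give more than one saddle point, and only one of them is given here, so its barrier is not shown to be the lowest; in a check of twelve reactions of ester and ketone alkynes (b3lyp-d3bj with def2-svp, three starts each, one group turned) two or three were found, the next about as high as the lowest on ten.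

At the saddle point, the reacting atoms form a ring of six atoms, running C1, C3, C8, C2, C9, C4. The saddle point and the minima on both sides were optimised at B3LYP-D3(BJ)/def2-SVP, and each further level named below is a single point on those same structures. How high is the barrier of this saddle point, how far does the number differ from one level to the next, and what reaction energy stands beside it at each level? What follows is electronic energy at B3LYP-D3(BJ)/def2-SVP in the gas phase, with each barrier counted from the separated molecules, wherever nothing else is named.

Two levels keep the functional name of the geometry's own level and change the basis set. With B3LYP-D3(BJ)/def2-SVP as the reference, B3LYP-D3(BJ)/6-31G(d)//B3LYP-D3(BJ)/def2-SVP moves the barrier, counted from the separated molecules, by no more than 0.7 kcal/mol, in electronic energy in the gas phase: the two values count as about the same. With B3LYP-D3(BJ)/def2-SVP as the reference, B3LYP-D3(BJ)/def2-TZVP//B3LYP-D3(BJ)/def2-SVP gives a barrier, counted from the separated molecules, that is 4.7 kcal/mol higher, in electronic energy in the gas phase. Two further levels carry another functional name, and the second of them another basis set as well. With B3LYP-D3(BJ)/def2-SVP as the reference, PBE0-D3(BJ)/def2-SVP//B3LYP-D3(BJ)/def2-SVP moves the barrier, counted from the separated molecules, by no more than 1.0 kcal/mol, in electronic energy in the gas phase: the two values count as about the same. With B3LYP-D3(BJ)/def2-SVP as the reference, ωB97M-V/def2-TZVP//B3LYP-D3(BJ)/def2-SVP gives a barrier, counted from the separated molecules, that is 8.2 kcal/mol higher, in electronic energy in the gas phase.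

With the shifts in place, the barriers themselves can be read level by level, in the same sequence. One set of structures, the saddle point and the minima on both sides as optimised at B3LYP-D3(BJ)/def2-SVP, gives a barrier in electronic energy above the separated molecules in the gas phase of 10.2 kcal/mol at B3LYP-D3(BJ)/def2-SVP, 9.5 kcal/mol at B3LYP-D3(BJ)/6-31G(d), 14.9 kcal/mol at B3LYP-D3(BJ)/def2-TZVP, 9.2 kcal/mol at PBE0-D3(BJ)/def2-SVP and 18.4 kcal/mol at ωB97M-V/def2-TZVP.

Now the reaction energies, from the separate reactants to the bicyclic product, in that sequence of levels. The geometry's own level has a -44.7 kcal/mol reaction energy at B3LYP-D3(BJ)/def2-SVP in the gas phase, in electronic energy, between the separate, relaxed molecules of the two sides. Next stands a -45.4 kcal/mol reaction energy at B3LYP-D3(BJ)/6-31G(d)//B3LYP-D3(BJ)/def2-SVP in the gas phase, in electronic energy, between the separate, relaxed molecules of the two sides. Then comes a -36.6 kcal/mol reaction energy at B3LYP-D3(BJ)/def2-TZVP//B3LYP-D3(BJ)/def2-SVP in the gas phase, in electronic energy, between the separate, relaxed molecules of the two sides. With the other two functional names, the calculation arrives at a -53.9 kcal/mol reaction energy at PBE0-D3(BJ)/def2-SVP//B3LYP-D3(BJ)/def2-SVP in the gas phase, in electronic energy, between the separate, relaxed molecules of the two sides, and then at a -45.7 kcal/mol reaction energy at ωB97M-V/def2-TZVP//B3LYP-D3(BJ)/def2-SVP in the gas phase, in electronic energy, between the separate, relaxed molecules of the two sides.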